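Look at the reaction as drawn, `C[C@H:8]([CH2:3]C#N)[O:6][CH:4]=[O:7]>>C/[CH:8]=[CH:3]/C#N.[O:6]=[CH:4][OH:7]`, and ask what sits on or next to the reacting atoms. C8 carries a methyl group, a hydrogen and the oxygen O6; its neighbour C3 carries the cyano group and two hydrogens, one of them H3. The step drawn here, read from left to right, is an ester pyrolysis (syn elimination of an acid from a carboxylic or carbonic ester). What is the molecule on the left? It is a formate ester: O6 joins C8 to the formyl carbon C4, which holds a hydrogen of its own and the carbonyl oxygen O7. C8 is a stereocentre as drawn. And on the right? You have two molecules: formic acid, and an alkene nitrile with the methyl group on C8 and the cyano group on C3, trans across the new double bond. Which bonds are gone? H3-C3 breaks, and C8-O6 breaks. Which are new? H3-O7 forms: H3 passes from C3 to O7. C3-C8 rises to a double bond. In the acid, O6-C4 rises to a double bond, and C4-O7 drops to a single bond. The geometries come from B3LYP-D3(BJ)/def2-SVP and stay the same at both levels; by reaction energy is meant the difference between the separate, relaxed molecules of the two sides; all energies are electronic energies in the gas phase. The reaction energy of this step is 18.0 kcal/mol at B3LYP-D3(BJ)/def2-SVP, 13.3 kcal/mol at B3LYP-D3(BJ)/def2-TZVP, a shift of -4.7 kcal/mol. Within the class, over 220 counted steps, the median shift is -5.3 kcal/mol, with eight of ten between -6.3 kcal/mol and -4.7 kcal/mol; among those counted, this step lies at the upper end of that span. As to a further step of the class, the class's rule gives that step's reaction energy at B3LYP-D3(BJ)/def2-TZVP as the one at B3LYP-D3(BJ)/def2-SVP less 5.3 kcal/mol, allowing 1.0 kcal/mol (how far that span reaches from its median); the margin tells how well the one level can stand in for the other in this class, not how accurate either is. For this step the rule yields 18.0 kcal/mol less 5.3 kcal/mol, that is 12.7 kcal/mol; the calculation at B3LYP-D3(BJ)/def2-TZVP has 13.3 kcal/mol; the difference, 0.6 kcal/mol, is inside the margin.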